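How high is the barrier when diazomethane adds across this boron-bearing alkene, and how far does that figure differ from one surrounding to the next?

Start with the bonds that have to be made and broken, and read them off the labelled reaction, `[CH2:6]=[N+:1]=[N-:8].COB(OC)/[CH:2]=[CH:5]/C>>COB(OC)[C@H:2]1[N:8]=[N:1][CH2:6][C@@H:5]1C`. Two bonds form: C6-C5 and N8-C2. C6-N1 drops to a single bond, and C5-C2 drops to a single bond. No bond breaks outright.

Now take the partners one at a time. Diazomethane is a chain of three heavy atoms, C6, N1 and N8: C6 is a methylene end, the central N1 has a formal plus charge, and the terminal N8 has a formal minus charge. The two ends of that chain take up the new bonds, and N1 in the middle takes up none. In the other partner, C2 and C5 are joined by a double bond drawn trans. C2 carries the boron with its two methoxy groups, C5 carries the methyl group, and each of them carries one hydrogen.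

Next, pair the ends as drawn. The methylene end C6 goes to the methyl-bearing C5, and the terminal N8 goes to the boron-bearing C2. Count the double bonds on each side: the left has three, C6-N1, N1-N8 and C5-C2, and the right has one, between N1 and N8. The formal charges are gone in the product, `COB(OC)[C@H:2]1[N:8]=[N:1][CH2:6][C@@H:5]1C`. Walk round its ring: C2, N8, N1, C6, C5, five atoms in all. The boron group stays outside the ring on C2, and the methyl group stays outside it on C5.

At the saddle point of this step, the reacting atoms form a ring of five atoms. How much energy does it take to reach that point from the two partners?

Energies are electronic, at B3LYP-D3(BJ)/def2-SVP; the barrier is counted from the complex of the two partners; each number in a solvent rests on single points at the gas-phase geometries and is set against the gas phase; 0.5 kcal/mol or less counts as about the same. The calculation arrives at a barrier of 15.6 kcal/mol in the gas phase. The conductor-like model lowers the barrier by 0.5 kcal/mol in acetonitrile and lowers it by 0.2 kcal/mol in toluene: both count as about the same as in the gas phase. SMD lowers the barrier by 0.9 kcal/mol in acetonitrile and lowers it by 0.6 kcal/mol in toluene. For each solvent the two continuum models, the conductor-like one and SMD, give barriers within 0.5 kcal/mol of each other. The charges are IAO charges. The labelled atoms are the methylene carbon C6, the two nitrogens N1 and N8, and the alkene carbons C2 and C5: at them C6-C5 and N8-C2 form, C6-N1 and C5-C2 each drop to a single bond, and N1-N8 is drawn as a double bond on both sides. Signs aside, the labelled atoms bear 0.27 e less charge at the transition state than at the reactant end of the path. In every 100 steps computed alike whose labelled atoms bear over 0.10 e less charge, signs aside, at the transition state, acetonitrile in the conductor-like model lowers the barrier in 31, raises it in 31 and leaves it about the same in 38: this step belongs to the 38 with about the same barrier; in SMD acetonitrile lowers this step's barrier.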